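Look at the board, and start with the groups on the reacting atoms: `O=[C:2](O)[CH3:5].CC1CC1(O)[OH:8]>>CC1CC1(O)[O:8][C:2](=O)O.[CH4:5]`. What does C2 carry? It carries a doubly bonded oxygen, a hydroxyl group and the methyl carbon C5. The left-hand molecule is acetic acid, and C2 is its carboxyl carbon. And O8? It is one of two hydroxyl oxygens on a single carbon of a three-membered carbon ring, and H8 is its hydrogen. Next to that diol carbon stand a methylene carbon and a ring carbon with a methyl group. This step is classed by the bonds that change in it: a carbon-hydrogen bond forms, a carbon-oxygen bond forms, a carbon-carbon bond breaks and a hydrogen-oxygen bond breaks; the other members are steps that start from two molecules, taken from a public data set and computed anew, that share this pattern. The class takes in which changing bonds share an atom and leaves out all else in a structure; in size the members go up to 10 non-hydrogen atoms. Now, which atoms pair up? C2 and O8 belong to different molecules as drawn, and so do C5 and H8. In the acid, C5-C2 breaks. In the diol, O8-H8 breaks. Between the two molecules, O8-C2 forms and H8-C5 forms. What shape do the reacting atoms take at the saddle point? They form a ring of four atoms, running O8, C2, C5, H8. What comes out? C5 now carries four hydrogens, the former H8 among them, and that molecule is methane. C2 now bears three oxygens, O8 among them, and O8 links it to the three-membered ring. You have a new monoester of carbonic acid. On geometries from B3LYP-D3(BJ)/def2-SVP throughout: electronic energies in the gas phase, with barriers from the separated molecules. -0.1 kcal/mol: by so much this step's barrier moves from M06-2X/def2-TZVP, 77.4 kcal/mol, to ωB97M-V/def2-TZVP, 77.3 kcal/mol. Eight of ten of the 69 steps of its class computed alike show a move between -1.3 kcal/mol and +0.2 kcal/mol, with a median of -0.3 kcal/mol: this step lies inside that span. A small median move, -0.3 kcal/mol: the allowance is what to mind; what carries over to a next step computed alike is the barrier at M06-2X/def2-TZVP plus the class's median, with an allowance of 1.0 kcal/mol, as an estimate of the barrier at ωB97M-V/def2-TZVP: of the steps counted, eight of ten or more bear that out. Taken as it is, this step's barrier at M06-2X/def2-TZVP misses the one at ωB97M-V/def2-TZVP by 0.1 kcal/mol; with the median added the sum reads 77.1 kcal/mol and misses by 0.2 kcal/mol: within the allowance; here the barrier at M06-2X/def2-TZVP taken as it is lies nearer than the sum. The 69 steps counted include this step.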